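The reactant side holds one molecule, an allyl aryl ether: a benzene ring bears an allyloxy group and, opposite to it, a trifluoromethyl group. The product side is a cyclohexadienone with the allyl group on the ring carbon next to the carbonyl group.

`FC(F)(F)[c:13]1[cH:4][cH:7][c:3]([O:9][CH2:1][CH:10]=[CH2:2])[cH:8][cH:12]1>>FC(F)(F)[C:13]1=[CH:4][C@@H:7]([CH2:2][CH:10]=[CH2:1])[C:3](=[O:9])[CH:8]=[CH:12]1`

One bond forms, C7-C2, and one bond breaks, O9-C1.

Reactant end of the path, transition state, product end: in that order, the labelled atoms' IAO charges, at B3LYP-D3(BJ)/def2-SVP, in e: C7 -0.17, -0.16, -0.15; C3 0.22, 0.27, 0.35; O9 -0.32, -0.44, -0.40; C1 -0.04, -0.14, -0.28; C10 -0.14, -0.16, -0.11; C2 -0.28, -0.20, -0.22; C4 -0.12, -0.12, -0.09; C13 -0.08, -0.08, -0.07; C12 -0.12, -0.13, -0.11; C8 -0.20, -0.18, -0.18.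

O9 is the ether oxygen between the ring and the allyl chain, and C1 is the methylene carbon of that chain bonded to it. In the calculation, the two largest shifts toward negative charge among the labelled atoms on the way to the transition state are O9's and C1's: 0.12 e and 0.10 e.

Again reactant end, transition state, product end of the path: the Wiberg orders (IAO basis, at B3LYP-D3(BJ)/def2-SVP) of the bonds that change: C7-C2 0.00, 0.37, 0.94; O9-C1 0.94, 0.28, 0.01; C3-O9 1.08, 1.46, 1.80; C1-C10 1.02, 1.52, 1.96; C7-C3 1.34, 1.17, 0.96; C10-C2 1.97, 1.42, 1.03; C7-C4 1.48, 1.26, 1.03; C4-C13 1.37, 1.54, 1.76; C13-C12 1.41, 1.24, 1.10; C12-C8 1.43, 1.62, 1.76.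

C7 is the ring carbon next to the oxygen-bearing carbon, and C2 is the terminal methylene end of the allyl group. With O9, C1 and two further labelled atoms they close a ring of six atoms at the transition state, in a chair shape. Along the computed path, at the transition state O9-C1, which breaks, has gone through 71% of its change in bond order, the most among the bonds that form or break, and C7-C2, which forms, through 39%, the least.

The synchronicity at the transition state is 0.71: it is counted only over the bonds that form or break (C7-C2 and O9-C1), not over those that only change their order, and 1 would mean that all of them have gone through the same share of their change in bond order.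

The transition state has a single imaginary frequency of 371i cm-1; the stretching of the two forming and breaking bonds in that mode is shared about evenly: C7-C2 51%, O9-C1 49%.

Added up over the changing bonds that end at one atom, the Wiberg orders at the reactant end of the path, at the transition state and at the product end come to: O9 (O9-C1 and C3-O9): 2.02, 1.74, 1.81, at the transition state neither lowest nor highest by as much as 0.10; C1 (O9-C1 and C1-C10): 1.96, 1.80, 1.97, lowest at the transition state.

For the passage of the allyl group from O9 to C7 the calculation gives a 40.7 kcal/mol barrier in electronic energy above the reactant at its lowest located minimum at ωB97M-V/def2-TZVP//B3LYP-D3(BJ)/def2-SVP in the gas phase.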